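In the ring of `O=c1o[cH:5][cH:8][cH:1][c:9]1Cl`, C9 carries the chlorine and is bonded to the carbonyl carbon, C5 is bonded to the ring oxygen, and C8 and C1 link these two positions. In the alkyne `c1ccc([C:6]#[CH:7])nc1`, C6 carries the pyridine ring and C7 carries a hydrogen. The step as drawn is `O=c1o[cH:5][cH:8][cH:1][c:9]1Cl.c1ccc([C:6]#[CH:7])nc1>>O=C1O[C@H:5]2[CH:8]=[CH:1][C@:9]1(Cl)[C:6](c1ccccn1)=[CH:7]2`. The step drawn here, read from left to right, is a Diels-Alder reaction of a 2-pyrone with an alkyne. Two bonds form, C9-C6 and C5-C7, and C1-C8 rises to a double bond.

The forecaster reasoned that the delocalization of the ring through its oxygen and carbonyl group would have to be given up at the transition state. That loss should raise the barrier above that of an open-chain diene. The chlorine on C9 would pull electron density out of the diene, and the pyridine ring on C6 would pull density from the triple bond. The pairing should then be only weakly polarized. The exchange of two pi bonds for two sigma bonds should be downhill, but the forecaster expected that gain to be eroded by the lost ring delocalization and the new bicyclic framework. The alkyne would also end only as an alkene, which the forecaster mistakenly thought would erode the gain further, whereas addition to an alkyne is generally more downhill than addition to an alkene.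

To put a number on the climb, unless something else is named, an energy here is an electronic energy at ωB97M-V/def2-TZVP on geometries from B3LYP-D3(BJ)/def2-SVP in the gas phase, and a barrier is counted from the separated molecules. The calculation finds a barrier of 19.5 kcal/mol in electronic energy above the separated molecules at ωB97M-V/def2-TZVP//B3LYP-D3(BJ)/def2-SVP in the gas phase. The blind forecast of 28.0 kcal/mol for the barrier in electronic energy above the separated molecules at ωB97M-V/def2-TZVP//B3LYP-D3(BJ)/def2-SVP in the gas phase was 8.5 kcal/mol too high.

Other kinds of energy give other numbers for the same saddle point. Next comes a barrier of 20.1 kcal/mol in electronic energy with zero-point energy above the separated molecules at ωB97M-V/def2-TZVP//B3LYP-D3(BJ)/def2-SVP in the gas phase. Enthalpy brings a barrier of 19.8 kcal/mol in enthalpy above the separated molecules at ωB97M-V/def2-TZVP//B3LYP-D3(BJ)/def2-SVP in the gas phase. The free energy gives a barrier of 33.4 kcal/mol in free energy (harmonic, 1 atm) above the separated molecules at ωB97M-V/def2-TZVP//B3LYP-D3(BJ)/def2-SVP in the gas phase. The treatment of the low modes gives a barrier of 34.4 kcal/mol in free energy (low modes after Grimme, 1 atm) above the separated molecules at ωB97M-V/def2-TZVP//B3LYP-D3(BJ)/def2-SVP in the gas phase.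

The standard state of a free energy for a dissolved species is a reference concentration on the molar scale, where the other convention uses a reference pressure. On the molar scale the harmonic treatment gives a barrier of 31.5 kcal/mol in free energy (harmonic, 1 M) above the separated molecules at ωB97M-V/def2-TZVP//B3LYP-D3(BJ)/def2-SVP in the gas phase. The low modes after Grimme then give a barrier of 32.5 kcal/mol in free energy (low modes after Grimme, 1 M) above the separated molecules at ωB97M-V/def2-TZVP//B3LYP-D3(BJ)/def2-SVP in the gas phase.

The count may also start from the complex that the two molecules form. That zero gives a barrier of 26.6 kcal/mol in electronic energy above the complex of the two partners at ωB97M-V/def2-TZVP//B3LYP-D3(BJ)/def2-SVP in the gas phase. In free energy it gives a barrier of 28.0 kcal/mol in free energy (low modes after Grimme, 1 atm) above the complex of the two partners at ωB97M-V/def2-TZVP//B3LYP-D3(BJ)/def2-SVP in the gas phase. Counted from the complex of the two partners the barrier in electronic energy at B3LYP-D3(BJ)/def2-SVP in the gas phase is 9.5 kcal/mol higher than counted from the separated molecules. Keep basis-set superposition in mind: with a double-zeta basis, partners that sit close use each other's basis functions, so the complex and the saddle point both come out a few kcal/mol too low relative to the separated molecules.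

The step ends at the product. The path has a reaction energy in electronic energy between the minima at the two ends of the path at ωB97M-V/def2-TZVP//B3LYP-D3(BJ)/def2-SVP in the gas phase that comes to -31.1 kcal/mol. The same minima have a reaction energy in electronic energy between the minima at the two ends of the path at B3LYP-D3(BJ)/def2-SVP in the gas phase that comes to -26.8 kcal/mol. The two sides have a reaction energy in electronic energy between the separate, relaxed molecules of the two sides at ωB97M-V/def2-TZVP//B3LYP-D3(BJ)/def2-SVP in the gas phase that comes to -38.2 kcal/mol. As to the overall energy change, the blind forecast of -14.0 kcal/mol for the reaction energy in electronic energy between the separate, relaxed molecules of the two sides at ωB97M-V/def2-TZVP//B3LYP-D3(BJ)/def2-SVP in the gas phase was 24.2 kcal/mol too high.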